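A: On seeing `C=[C:2]1[N:6]([C:4](N)=O)[CH2:7]1` beside `C=[C:2]=[N:6][CH2:7][C:4](N)=O`, the forecaster thought of a ring opening joined to a shift of the carbamoyl group from nitrogen to carbon.

B: What can be read off the drawings themselves?

A: In the reactant C2, N6 and C7 make a three-membered ring, and C4 of the carbamoyl group is bonded to N6. Between reactant and product C7-C4 forms, C7-C2 breaks and N6-C4 breaks. In the product C4 is bonded to C7, and N6-C2 rises to a double bond. The reacting atoms C2, N6, C4 and C7 make a ring of four at the saddle point.

B: How did the forecaster reason toward a barrier?

A: The forecaster reasoned that two things should pull against each other. It expected the opening of the small ring to make the product the stabler side. It also expected a distorted four-centre arrangement with poor overlap at the saddle point, and it thought that C4 would have to take on a crowded bonding situation there. The forecaster judged that acyl shifts of this sort should not be easy, and it expected the ring opening to take something off the height.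

B: And the look of the saddle point?

A: The forecaster reasoned that a central transition state should result. It pictured C7 between C2 and C4, with C7-C2 expected to be stretched beyond its ring value and C7-C4 expected to be long.

B: Then the geometry.

A: The calculation gives lengths of 1.81 Å for C7-C4 and 1.52 Å for C7-C2 and 1.90 Å for N6-C4 at the transition state. On the two bonds at C7: C7-C2 at the transition state, 1.52 Å, is shorter than C7-C4, 1.81 Å.

B: What do the bond orders say?

A: A word on their meaning: the bond orders are of Wiberg's kind, in the IAO basis and the charges are IAO charges, at B3LYP-D3(BJ)/def2-SVP on the data set's geometries. The calculation gives a bond order of 0.52 for C7-C4 at the transition state, a bond order of 0.83 for C7-C2 and a bond order of 0.35 for N6-C4. For the fourth bond it gives a bond order of 1.34 for N6-C2.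

B: How far has each bond changed?

A: On the forming bond and the ring bond: C7-C4 has made 54% of its change in bond order, and C7-C2 has made 16% of its change in bond order. On the bond from nitrogen to the carbamoyl carbon: N6-C4 has made 66% of its change in bond order. C7-C4 is further along than C7-C2 at the transition state, and N6-C4 is further along than C7-C2 at the transition state. As a mean, on average the three forming and breaking bonds stand at 45% of their change in bond order at the transition state, and the calculation gives a synchronicity of 0.68 at the transition state.

B: Now the energies. Under what convention?

A: For the energies, what follows is electronic energy at B3LYP-D3/TZVP in the gas phase wherever nothing else is named, with each barrier counted from the reactant as the data set optimised it on its own. Bond orders and charges are ours, at B3LYP-D3(BJ)/def2-SVP on the geometries of the RGD1 data set; the energies are that set's own, at B3LYP-D3/TZVP; the set assigned the saddle point to this reaction with a trained classifier, and it reports no path followed from it at a DFT level. The calculation gives a 67.8 kcal/mol barrier in electronic energy at B3LYP-D3/TZVP in the gas phase (above the reactant as the data set optimised it on its own).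

B: And the two sides against each other?

A: The calculation gives a reaction energy in electronic energy at B3LYP-D3/TZVP in the gas phase (between the molecules of the two sides, each as the data set optimised it on its own) that comes to -15.6 kcal/mol. For the way back it gives an 83.4 kcal/mol reverse barrier in electronic energy at B3LYP-D3/TZVP in the gas phase (above the product as the data set optimised it on its own).

B: Item by item, then. The barrier?

A: On the barrier: the blind forecast of 39.0 kcal/mol for the barrier in electronic energy at B3LYP-D3/TZVP in the gas phase (above the reactant as the data set optimised it on its own) lies 28.8 kcal/mol under the calculated value.

B: The position of the transition state?

A: On its position: the blind forecast that the transition state would be central holds: the transition state is central.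

B: The two lengths at C7?

A: On the forming bond: the blind forecast of 2.15 Å for C7-C4 at the transition state is 0.34 Å longer than the calculated value. On the ring bond: the forecast of 2.05 Å for C7-C2 is 0.53 Å longer than the calculated value.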